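`COC(=O)[C@H]1[C@H](C(F)(F)F)[C@@H:7]2[CH:3]=[N:1][C@@:8]1(C)[N:2]=[N:4]2`

C8 carries a methyl group and C7 a hydrogen. The ring carbon next to C8 bears the ester group, and the ring carbon next to C7 bears the trifluoromethyl group. C8 is also bonded to N1, which is double-bonded to C3, and C3 is bonded to C7. The remaining bridge between C8 and C7 is made of N2 and N4, joined by a double bond, with N2 on C8 and N4 on C7. The reaction as drawn is `COC(=O)[C@H]1[C@H](C(F)(F)F)[C@@H:7]2[CH:3]=[N:1][C@@:8]1(C)[N:2]=[N:4]2>>COC(=O)[C@H]1[C@H](C(F)(F)F)[CH:7]=[CH:3][N:1]=[C:8]1C.[N:4]#[N:2]`. The step drawn here, read from left to right, is a retro-Diels-Alder loss of dinitrogen from the bicyclic adduct of an azine and an alkene.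

Two bonds break, C8-N2 and N4-C7, and N2 and N4 leave as dinitrogen. In the ring that stays, C3-N1 drops to a single bond, C7-C3 rises to a double bond and C8-N1 rises to a double bond; in the bridge that leaves, N2-N4 rises to a triple bond.

The forecaster reasoned that a large driving force would push the transition state toward the reactant side. It thought that the stretching of two sigma bonds would work against that push. It expected a central transition state. The forecaster reasoned that lengthening C8-N2 would build positive character at C8 that the lone pair on N1 could delocalize. It expected any charge built at C7 to be destabilized. The forecaster concluded that C8-N2 would lengthen ahead of N4-C7. It expected the path to run in two stages. It reasoned that the stabilization at C8 and the conjugation gained should keep the barrier at the lower end of what ring openings of this kind need.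

Barriers are counted from the minimum at the reactant end of the path; unless something else is named they are given in electronic energy, in the gas phase, at B3LYP-D3(BJ)/def2-SVP. By bond order is meant the Wiberg bond order in the IAO basis, by charge the IAO charge.

Where along the path does the transition state lie? The transition state lies at 25% of the stretch of the path in which the bonds change. The blind forecast that the transition state would be central does not hold: judged by how far the bond changes have come, the transition state is early.

How high is that point? The bonds to watch are C8-N2 and N4-C7. 25% into the stretch of the path in which the bonds change, the electronic energy at B3LYP-D3(BJ)/def2-SVP in the gas phase stands at 6.4 kcal/mol above the minimum at the reactant end of the path; C8-N2 is 1.80 Å long (bond order 0.58), N4-C7 is 1.83 Å long (0.58). The climb is a barrier in electronic energy above the minimum at the reactant end of the path at B3LYP-D3(BJ)/def2-SVP in the gas phase that comes to 6.4 kcal/mol. Beside it stands a barrier in electronic energy above the minimum at the reactant end of the path at ωB97M-V/def2-TZVP//B3LYP-D3(BJ)/def2-SVP in the gas phase that comes to 9.7 kcal/mol. The blind forecast of 28.0 kcal/mol for the barrier in electronic energy above the minimum at the reactant end of the path at B3LYP-D3(BJ)/def2-SVP in the gas phase lies 21.6 kcal/mol over the calculated value.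

In what order do C8-N2 and N4-C7 change? The blind forecast that C8-N2 would change before N4-C7 along the path does not hold: along the path N4-C7 and C8-N2 change together. C8-N2 reaches half of its change at 34% of the stretch of the path in which the bonds change, and N4-C7 reaches half of its change at 33% of that stretch.

How many stages does the path have? The blind forecast that the path would run in two stages does not hold: the path runs in one stage.

The next place to look is again at C8-N2 and N4-C7, the links that tie N2 and N4 to the ring. 75% into the stretch of the path in which the bonds change, the electronic energy at B3LYP-D3(BJ)/def2-SVP in the gas phase stands at 14.1 kcal/mol below the minimum at the reactant end of the path; C8-N2 is 2.29 Å long (bond order 0.10), N4-C7 is 2.32 Å long (0.11). At 75% of that stretch the path is not yet at its end: the energy there lies 22.1 kcal/mol above the minimum at the product end of the path. The step has a reaction energy in electronic energy between the minima at the two ends of the path at B3LYP-D3(BJ)/def2-SVP in the gas phase that comes to -36.2 kcal/mol.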